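A forecaster working from the drawing alone had the structures of the two reacting molecules, the bonds that change, the level of theory, the medium and the question asked. It had no energy, no distance and no bond order from the calculation. What it could read off was connectivity; how high the barrier stands, how long the new bonds are at the transition state and how far they have formed were questions it had to answer by reasoning.

The step as drawn is `C[N+:4](=[CH2:2])[CH2-:6].COC(=O)C[C:9]#[C:7]C>>COC(=O)C[C:9]1=[C:7](C)[CH2:2][N:4](C)[CH2:6]1`. The step drawn here, read from left to right, is a 1,3-dipolar cycloaddition of an azomethine ylide to an alkyne. Partner A is `[CH2:2]=[N+:4]([CH2-:6])C`, which bears C2, N4 and C6, and partner B is `C[C:7]#[C:9]CC(=O)OC`, which bears C7 and C9.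

Partner A has a central nitrogen, N4, that carries a methyl group and is joined to the two carbons C2 and C6, each of which bears only hydrogens. The drawing gives N4 a double bond to C2, a single bond to C6 and a positive charge, and it puts the negative charge on C6. Partner B has a triple bond between C7 and C9; C7 carries a methyl group, and C9 carries a methylene that leads on to the ester group. Two bonds form, C2-C7 and C6-C9. The product has a five-membered ring of C2, N4, C6, C9 and C7, in which C7 and C9 stay joined by a double bond. In the product N4 has single bonds to C2, C6 and its methyl group, so the drawing has no formal charge left.

From these structures the forecaster reasoned that a step with no bond to break would be strongly exothermic, and it concluded that the transition state should be early. The forecaster judged the ylide to be a high-energy and electron-rich species, and it expected a low barrier even with an alkyne that carried no strongly activating group. The forecaster thought the methyl group on C7 mildly donating. It reasoned that the ester group would pull electron density only weakly through the saturated carbon. It inferred, probably mistakenly, that C9 would be the marginally more electrophilic terminus, a role that both effects would usually give to C7, and on that premise it expected the nucleophilic ylide to make C6-C9 slightly shorter than C2-C7 at the transition state. It guessed a figure for the barrier above the complex of the two partners and a figure for each forming bond.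

The calculation locates a saddle point for the step with a single imaginary frequency of 287i cm-1. The energy scale comes next. Unless something else is named, an energy here is an electronic energy at ωB97M-V/def2-TZVP on geometries from B3LYP-D3(BJ)/def2-SVP in the gas phase and a barrier is counted from the complex of the two partners. The step as a whole comes to a -81.5 kcal/mol reaction energy at ωB97M-V/def2-TZVP//B3LYP-D3(BJ)/def2-SVP in the gas phase, in electronic energy, between the minima at the two ends of the path. The height of the saddle point is a barrier of 6.0 kcal/mol at ωB97M-V/def2-TZVP//B3LYP-D3(BJ)/def2-SVP in the gas phase, in electronic energy, above the complex of the two partners. The blind forecast of 12.0 kcal/mol for the barrier in electronic energy above the complex of the two partners at ωB97M-V/def2-TZVP//B3LYP-D3(BJ)/def2-SVP in the gas phase lies 6.0 kcal/mol over the calculated value.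

Geometry is the next question. The optimised saddle point has C2-C7 measuring 2.48 Å at the transition state. The forecast of 2.30 Å for C2-C7 is 0.18 Å shorter than the calculated value. At the other new bond the structure has C6-C9 measuring 2.52 Å. The forecast of 2.24 Å for C6-C9 is 0.28 Å shorter than the calculated value. Side by side, C6-C9 at the transition state, 2.52 Å, is longer than C2-C7, 2.48 Å. For scale, the path ends with C2-C7 measuring 1.51 Å at the product end of the path and C6-C9 measuring 1.51 Å. The motion at the saddle point divides between these two bonds: C2-C7 makes up 53% of the stretching of the two forming bonds in the imaginary mode, and C6-C9 makes up 47% of the stretching of the two forming bonds in the imaginary mode.

The frontier orbitals supply a further figure. The gap from the HOMO of partner A to the LUMO of partner B at B3LYP-D3(BJ)/def2-SVP, 4.4 eV, is smaller than the gap from the HOMO of partner B to the LUMO of partner A at B3LYP-D3(BJ)/def2-SVP, 6.8 eV.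

The remaining questions concern electrons and bonds. By bond order is meant the Wiberg bond order in the IAO basis, by charge the IAO charge, at B3LYP-D3(BJ)/def2-SVP. Between the partners, partner A has given up 0.13 e of charge at the transition state, and partner B has taken up 0.13 e of charge at the transition state. Inside partner A the two nitrogen-carbon bonds of the ring show a bond order of 1.35 for C2-N4 at the transition state and a bond order of 1.34 for N4-C6. Partner B contributes a bond order of 2.57 for C7-C9. Along the path the bonds change in one stage, and along the path C2-C7 and C6-C9 change together.

How far have the forming bonds come at the saddle point? The bond order of C2-C7 at the transition state, 0.21, and that of C6-C9, 0.20, are about the same. C2-C7 and C6-C9 are about equally far along at the transition state. Set against the product bonds, C2-C7 has covered 20% of the way to its product bond order at the transition state, and C6-C9 has covered 19% of the way to its product bond order. The two forming bonds have made 20% of their change in bond order on average. The blind forecast that the transition state would be early holds: the transition state is early.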